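In `COc1ccc([C@H:6]2[N:7]=[C:4](OC)[CH2:9]2)cc1>>COc1ccc(/[CH:6]=[N:7]\[C:4](OC)=[CH2:9])cc1`, C9-C6 is the one bond that has to break, and no bond has to be made between atoms that were unconnected. The step drawn here, read from left to right, is a four-electron ring opening of a 1-azetine.

Start with the reactant, `CO[C:4]1=[N:7][C@H:6](c2ccc(OC)cc2)[CH2:9]1`. It has a four-membered ring made of C6, N7, C4 and C9, and the one double bond in that ring joins C4 and N7. C6 is the ring's stereocentre: besides N7 and C9, it bears one hydrogen and a para-methoxyphenyl group. C4 bears a methoxy group outside the ring. C9 is a ring methylene with two hydrogens, bonded to C4 and C6. N7 has no hydrogen and no group of its own, just its bonds to C4 and C6. The molecule has a second methoxy group, at the para position of the aryl ring, and that one sits at no reacting atom. There are no formal charges on either side of the arrow.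

Now the bond changes. C9-C6 breaks. C9-C4 rises to a double bond. N7-C6 rises to a double bond. C4-N7 drops to a single bond.

The product, `[CH2:9]=[C:4](/[N:7]=[CH:6]\c1ccc(OC)cc1)OC`, is an open chain with a double bond at each end of the sequence C6, N7, C4, C9. C9 is now a terminal methylene, and C6 is now a trigonal carbon bearing the hydrogen and the aryl group, so the stereocentre is gone. The aryl group and C4 are drawn cis across the new double bond at N7.

Both barriers are electronic energies in the gas phase, counted from the reactant at its lowest located minimum, on geometries from B3LYP-D3(BJ)/def2-SVP. This step's barrier reads 36.1 kcal/mol at B3LYP-D3(BJ)/def2-SVP and 42.1 kcal/mol at ωB97M-V/def2-TZVP, a move by +6.0 kcal/mol. The class's own record, 328 steps computed alike: a median move of +3.7 kcal/mol, eight of ten from +2.7 kcal/mol to +5.3 kcal/mol: this step lies over the upper end of that span. The barrier at B3LYP-D3(BJ)/def2-SVP with the class's median added came within 1.6 kcal/mol of the barrier at ωB97M-V/def2-TZVP in eight of ten or more of these steps: allow for as much on a next step of the class. Tried on this step: 39.8 kcal/mol expected, 42.1 kcal/mol found at ωB97M-V/def2-TZVP: off by 2.3 kcal/mol, outside the allowance.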